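On the azide `Clc1ccc([N:6]=[N+:9]=[N-:3])cc1`, N6 carries the benzene ring with its chlorine in the para position, N9 stands in the middle of the chain, and N3 is the free end. On the alkyne `CC(=O)OC[C:4]#[C:2]C`, the triple bond joins C2 and C4. C2 carries a methyl group, and C4 carries a methylene group that leads through an oxygen to the ester group.

Do you see the choice this leaves you? Each molecule has two different ends, so two pairings are open. The first one is path 1: `Clc1ccc([N:6]=[N+:9]=[N-:3])cc1.CC(=O)OC[C:4]#[C:2]C>>CC(=O)OC[c:4]1[n:3][n:9][n:6](-c2ccc(Cl)cc2)[c:2]1C`. Here N6-C2 forms and N3-C4 forms. The second one is path 2, with the partners swapped: `Clc1ccc([N:6]=[N+:9]=[N-:3])cc1.CC(=O)OC[C:4]#[C:2]C>>CC(=O)OC[c:4]1[n:6](-c2ccc(Cl)cc2)[n:9][n:3][c:2]1C`. Here N6-C4 forms and N3-C2 forms. Two bonds form on each path, and each product holds a five-membered ring of three nitrogens and two carbons. What separates the two products? On path 1 the nitrogen with the benzene ring, N6, has the methyl-bearing C2 as its neighbour in the new ring. On path 2 its neighbour is C4, with the ester side chain.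

What would someone expect from the drawing alone? The forecaster reasoned that the aryl group on N6 would prefer to approach the methyl end, which it judged the smaller one. The forecaster argued that the ester side chain would pull weakly through the methylene and leave C4 slightly the more electrophilic carbon, which is probably mistaken, as such a pull usually makes the far carbon, C2, the more electrophilic one. N3 was mistaken for the nucleophilic end of the azide, which is really the substituted nitrogen N6, and on that premise N3 would pair best with C4. The methyl group was thought, probably wrongly, to make C2 rather than C4 the somewhat more nucleophilic carbon, and on that view C2 would pair best with N6, mistaken for the azide's electrophilic end, which is really N3. The forecaster expected that path 1 would have the lower barrier.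

For the energies, the level is ωB97M-V/def2-TZVP//B3LYP-D3(BJ)/def2-SVP in the gas phase, the energies are given in electronic energy and a barrier is counted from the separated molecules, unless something else is named. The blind forecast that path 1 would have the lower barrier does not hold: the barrier in electronic energy above the separated molecules at ωB97M-V/def2-TZVP//B3LYP-D3(BJ)/def2-SVP in the gas phase on path 2, 18.8 kcal/mol, and that on path 1, 18.8 kcal/mol, are about the same.

So what do the two saddle points look like? You need one convention before you read them: by bond order is meant the Wiberg bond order in the IAO basis, by charge the IAO charge, at B3LYP-D3(BJ)/def2-SVP. Take path 1, where the reacting atoms form a ring of five atoms. The saddle point shows lengths of 2.28 Å for N6-C2 and 2.11 Å for N3-C4 at the transition state of path 1. N3-C4 and N6-C2 are about equally far along at the transition state of path 1.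

Now go over to path 2. Its saddle point shows lengths of 2.27 Å for N6-C4 and 2.12 Å for N3-C2 at the transition state of path 2. At the transition state of path 2, N3-C2 and N6-C4 are about equally far along. And where do the two saddle points stand on the way from the separate molecules to the ring? The transition state is early in both paths.

Where does that leave the two paths when you set them side by side? The barrier in electronic energy above the separated molecules at ωB97M-V/def2-TZVP//B3LYP-D3(BJ)/def2-SVP in the gas phase of path 1 and that of path 2 lie 0.0 kcal/mol apart, which counts as about the same. Path 2 and path 1 lie too close to name a winner.

Now turn to the charges at the two saddle points, beginning with the azide ends. The two paths are about the same in the charge on N6 and the charge on N3, all at the transition state. Then move your eye to the two carbons of the former triple bond, where each path has its own values. Path 1 carries 0.01 e on C2 at the transition state of path 1 and -0.07 e on C4. Path 2 carries -0.01 e on C2 at the transition state of path 2 and -0.05 e on C4.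

What about the two products, with their different neighbours around the new ring? The reaction energy in electronic energy between the separate, relaxed molecules of the two sides at ωB97M-V/def2-TZVP//B3LYP-D3(BJ)/def2-SVP in the gas phase on path 1, -74.2 kcal/mol, is lower than that on path 2, -72.8 kcal/mol.

And what do the two barriers look like at the level of the geometries? The barrier in electronic energy above the separated molecules at B3LYP-D3(BJ)/def2-SVP in the gas phase on path 2, 12.1 kcal/mol, is lower than that on path 1, 13.2 kcal/mol.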